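On seeing the two structures, the forecaster thought of a shift of an alkyl group from one end of a three-atom unit to the other. Put them side by side yourself. The reactant is `C[CH2:3][CH2:8]/[C:9](N)=[N:5]/N` and the product is `C[CH2:3][N:5](N)[C:9](N)=[CH2:8]`. In the reactant C3 is bonded to C8. In the product C3 is bonded to N5. So C8-C3 breaks and C3-N5 forms. C9-N5 drops to a single bond, and C8-C9 rises to a double bond. How many atoms take part? Four, and at the saddle point C3, C8, C9 and N5 form a ring of four atoms.

What did the forecaster make of that ring? The forecaster reasoned that a saturated migrating carbon could not overlap well with both ends of the three-atom unit at once. It reasoned that a primary alkyl group has no lone pair and no pi system that could support a bridged arrangement. The amino groups were expected to help somewhat by donating electron density, but the forecaster judged that they could not make good the poor orbital situation. The forecaster therefore expected the climb to be very high.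

And the look of the saddle point? The forecaster argued that trading a carbon-nitrogen double bond and a carbon-carbon single bond for a carbon-carbon double bond and a carbon-nitrogen single bond should cost some energy. From that the forecaster concluded that the transition state would be central, neither early nor late. It expected both changing bonds to be long there, with the breaking bond guessed somewhat longer than the forming one.

Now to the calculation, beginning with the geometry. The saddle point shows lengths of 2.23 Å for C3-N5 and 2.51 Å for C8-C3 at the transition state. How far has each bond changed? A word on terms: by bond order is meant the Wiberg bond order in the IAO basis, by charge the IAO charge, at B3LYP-D3(BJ)/def2-SVP on the data set's geometries. The calculation gives a C3-N5 bond order of 0.39 at the transition state and a C8-C3 bond order of 0.41. On the share of change of each: C3-N5 has made 39% of its change in bond order, and C8-C3 has made 60% of its change in bond order. For the pair: on average the two forming and breaking bonds stand at 49% of their change in bond order. The two other bonds of the ring come out with a C8-C9 bond order of 1.29 and a C9-N5 bond order of 1.44.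

How high is the climb? You need the convention for the energies: the level is B3LYP-D3/TZVP in the gas phase and the energies are given in electronic energy, unless something else is named; a barrier is counted from the reactant as the data set optimised it on its own. The RGD1 data set reports no path followed from this saddle point at a DFT level; it assigned the saddle point to this reaction with a trained classifier; the energies, at B3LYP-D3/TZVP, are the set's own, and the bond orders and charges are ours, at B3LYP-D3(BJ)/def2-SVP on the set's geometries. The calculation gives an 88.0 kcal/mol barrier in electronic energy at B3LYP-D3/TZVP in the gas phase (above the reactant as the data set optimised it on its own). Between the two sides it gives an 18.9 kcal/mol reaction energy in electronic energy at B3LYP-D3/TZVP in the gas phase (between the molecules of the two sides, each as the data set optimised it on its own). For the way back it gives a 69.2 kcal/mol reverse barrier in electronic energy at B3LYP-D3/TZVP in the gas phase (above the product as the data set optimised it on its own).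

That leaves the verdicts, item by item. On the barrier: the blind forecast of 70.0 kcal/mol for the barrier in electronic energy at B3LYP-D3/TZVP in the gas phase (above the reactant as the data set optimised it on its own) came out 18.0 kcal/mol too low. On the forming bond: the blind forecast of 2.10 Å for C3-N5 at the transition state came out 0.13 Å too short, which counts as a hit. On the breaking bond: the forecast of 2.20 Å for C8-C3 came out 0.31 Å too short. On the position of the saddle point: the blind forecast that the transition state would be central holds: the transition state is central.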